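`Cl/[CH:2]=[CH:6]/[CH:4]=[CH2:5].COC(=O)[C:9](Cl)=[CH2:1]`

The diene `[CH2:5]=[CH:4]/[CH:6]=[CH:2]/Cl` is the same in all four members: C2 at one end bears a chlorine, and C5 at the other end is a methylene end. Its partner has a methylene end at C1, while C9 bears both an ester group and the group that varies. The chloro member brings `[CH2:1]=[C:9](Cl)C(=O)OC`, the bromo member `C=C(Br)C(=O)OC`, the hydroxymethyl member `C=C(CO)C(=O)OC` and the fluoro member `C=C(F)C(=O)OC`.

Which bonds change? Two bonds form, C5-C1 and C2-C9. C4-C6 rises to a double bond. C5-C4 drops to a single bond, C6-C2 drops to a single bond and C1-C9 drops to a single bond. The chloro member can stand as the example: `Cl/[CH:2]=[CH:6]/[CH:4]=[CH2:5].COC(=O)[C:9](Cl)=[CH2:1]>>COC(=O)[C@:9]1(Cl)[C@H:2](Cl)[CH:6]=[CH:4][CH2:5][CH2:1]1`. Its product `COC(=O)[C@@]1(Cl)CCC=C[C@H]1Cl` carries a six-membered ring.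

What differs, and where does it sit? Only the group on C9 differs. That atom takes the new bond C2-C9, and the chlorine sits on C2, so the varied group and the chlorine stand at the two ends of one new bond. Three members belong together, with a halogen bonded directly to C9: chloro, bromo and fluoro. The hydroxymethyl member stands apart, with a carbon bonded to C9.

What might one guess from these drawings alone? The forecaster reasoned that two effects would decide the order: a pull of electron density out of the partner's double bond would help, and a large group beside the forming bond would hurt. Chlorine should pull well, give back only weakly through its lone pairs and stay of moderate size, and the forecaster expected that the chloro member would have the lowest barrier. Bromine should pull about as strongly and give back even less, but its size should cost a little near the chlorine on C2, and the forecaster expected that the bromo member would come second. Fluorine should pull hardest, but it should also push its lone pairs most strongly into the double bond. The forecaster also assumed, mistakenly, that a carbon bearing fluorine should resist the bending that the reaction would demand; fluorine in fact tends to favour a pyramidal carbon. The forecaster judged that the fluoro member would come third. The hydroxymethyl group should mildly give electron density instead of pulling it. It should also take up the most room beside the forming bond, and the forecaster expected that this member would have the highest barrier.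

How high are the barriers? Energies are given in electronic energy at ωB97M-V/def2-TZVP//B3LYP-D3(BJ)/def2-SVP in the gas phase, unless something else is named, and a barrier is counted from the separated molecules. The blind forecast that the barriers would rise in the order the chloro member, the bromo member, the fluoro member and the hydroxymethyl member does not hold: in rising order of the barrier in electronic energy above the separated molecules at ωB97M-V/def2-TZVP//B3LYP-D3(BJ)/def2-SVP in the gas phase: the bromo member, 15.7 kcal/mol, and the chloro member, 16.3 kcal/mol, about the same; the hydroxymethyl member, 17.4 kcal/mol; the fluoro member, 18.6 kcal/mol. The four barriers span a range of 2.9 kcal/mol between the lowest and the highest value of the barrier in electronic energy above the separated molecules at ωB97M-V/def2-TZVP//B3LYP-D3(BJ)/def2-SVP in the gas phase in the series.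

What do the saddle points look like? For what comes next, bond orders are Wiberg bond orders in the IAO basis and charges are IAO charges, at B3LYP-D3(BJ)/def2-SVP. The transition state is early in all four members. On average the two forming bonds stand at 34% of their change in bond order at the transition state of the chloro member, while on average the two forming bonds stand at 34% of their change in bond order at the transition state of the bromo member. On average the two forming bonds stand at 35% of their change in bond order at the transition state of the hydroxymethyl member, while on average the two forming bonds stand at 35% of their change in bond order at the transition state of the fluoro member.

Which of the two new bonds has come further? At the transition state of the chloro member, C5-C1 is further along than C2-C9, and at the transition state of the bromo member, C2-C9 is less advanced than C5-C1. C5-C1 is further along than C2-C9 at the transition state of the hydroxymethyl member, and at the transition state of the fluoro member, C5-C1 is further along than C2-C9.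

How evenly do the two change? In rising order of the synchronicity at the transition state: the bromo member, 0.55, and the chloro member, 0.55, and the hydroxymethyl member, 0.56, about the same; the fluoro member, 0.62.

The next question is how the two sides of each reaction compare in energy. The calculation arrives at a reaction energy of -49.1 kcal/mol in electronic energy between the separate, relaxed molecules of the two sides at ωB97M-V/def2-TZVP//B3LYP-D3(BJ)/def2-SVP in the gas phase for the chloro member. Beside it stands a reaction energy of -50.1 kcal/mol in electronic energy between the separate, relaxed molecules of the two sides at ωB97M-V/def2-TZVP//B3LYP-D3(BJ)/def2-SVP in the gas phase for the bromo member. Next comes a reaction energy of -46.0 kcal/mol in electronic energy between the separate, relaxed molecules of the two sides at ωB97M-V/def2-TZVP//B3LYP-D3(BJ)/def2-SVP in the gas phase for the hydroxymethyl member. The fourth entry is a reaction energy of -48.7 kcal/mol in electronic energy between the separate, relaxed molecules of the two sides at ωB97M-V/def2-TZVP//B3LYP-D3(BJ)/def2-SVP in the gas phase for the fluoro member.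

Does the reaction energy go along with the barrier here?

Among the four members, in three of the four pairs that differ in both, the lower barrier in electronic energy above the separated molecules at ωB97M-V/def2-TZVP//B3LYP-D3(BJ)/def2-SVP in the gas phase goes with the lower reaction energy between the separate, relaxed molecules of the two sides, in the other one with the higher; in one further pair the barrier differs though the reaction energy does not.

Now the charge on C9, the atom that carries the varied group. In rising order of the charge on C9 at the transition state: the bromo member, -0.14 e; the chloro member, -0.09 e, and the hydroxymethyl member, -0.09 e, about the same; the fluoro member, 0.22 e.

Does that charge go along with the barrier here?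

Among the four members, in every pair that differs in both, the lower barrier in electronic energy above the separated molecules at ωB97M-V/def2-TZVP//B3LYP-D3(BJ)/def2-SVP in the gas phase goes with the more negative charge on C9 at the transition state; in one further pair the barrier differs though that charge does not.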